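Faced with `C1CC[S:7]C1.CC[CH:8](CC)[Br:2]>>CC[CH:8](CC)[S+:7]1CCCC1.[Br-:2]`, the forecaster thought straight away of sulfur attacking C8 from the side away from bromine. As drawn, from left to right, this step is a bimolecular alkylation of a sulfide by an alkyl halide to a sulfonium salt. Partner A is `C1CC[S:7]C1`, which bears S7, and partner B is `CC[CH:8]([Br:2])CC`, which bears Br2 and C8. Partner A is a five-membered ring. Partner B carries two ethyl groups on C8, along with the bromine. S7-C8 forms and C8-Br2 breaks. As drawn on the left, sulfur carries two ring carbons and no charge; on the right it carries three carbons and a positive charge, and bromine leaves as the bromide ion.

The forecaster reasoned that the two ethyl groups would make the approach to C8 harder. It expected the ring to hold the carbons on sulfur back from the line of approach, and it thought that this would help. Sulfur should be a good attacker at carbon, and bromine should be a good group to lose. The forecaster reasoned that charge would appear from two neutral partners, and it expected the surrounding medium to ease the barrier for that reason. From these points the forecaster inferred a figure for the barrier. The forecaster argued that sulfur could bear its positive charge only once S7-C8 was well formed. It expected bromine to need a stretched C8-Br2 to carry off its negative charge. It guessed a length for each of the two bonds. It pictured both bonds stretched by comparable fractions, and it concluded that the transition state would be central.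

Now the calculation, one item at a time, beginning with the two bonds. The path runs in one stage. A chemist wants to know where each bond stands at the top of the climb, so the ruler comes out. The optimised structure has S7-C8 measuring 1.89 Å at the product end of the path. The saddle point has S7-C8 measuring 2.72 Å at the transition state. The forecast of 2.35 Å for S7-C8 is 0.37 Å shorter than the calculated value. The bromine side begins with C8-Br2 measuring 2.03 Å at the reactant end of the path. The transition state has C8-Br2 measuring 2.76 Å at the transition state. The forecast of 2.45 Å for C8-Br2 is 0.31 Å shorter than the calculated value.

A ruler only goes so far for a chemist. Bond orders are Wiberg bond orders in the IAO basis and charges are IAO charges, at B3LYP-D3(BJ)/ma-def2-SVP (with p functions on hydrogen). The saddle point shows S7-C8 with a bond order of 0.28 at the transition state and C8-Br2 with a bond order of 0.31. S7-C8 stands at 30% of its change in bond order, and C8-Br2 stands at 66% of its change in bond order. At the transition state, S7-C8 is less advanced than C8-Br2. On average the two forming and breaking bonds stand at 48% of their change in bond order at the transition state. On the question of where the saddle point sits, the blind forecast that the transition state would be central holds: the saddle point is central.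

What remains is the cost of getting there. Barriers are counted from the complex of the two partners; the geometries were optimised in that medium too; unless something else is named they are given in electronic energy, in a conductor-like polarizable continuum model of acetonitrile, at ωB97M-V/def2-TZVP//B3LYP-D3(BJ)/ma-def2-SVP (with p functions on hydrogen). The orbitals of the two molecules come in here. Partner A brings the HOMO of partner A at -6.2 eV at B3LYP-D3(BJ)/ma-def2-SVP (with p functions on hydrogen), and partner B brings the LUMO of partner B at -0.6 eV at B3LYP-D3(BJ)/ma-def2-SVP (with p functions on hydrogen). The gap from the HOMO of partner A to the LUMO of partner B at B3LYP-D3(BJ)/ma-def2-SVP (with p functions on hydrogen), 5.6 eV, is smaller than the gap from the HOMO of partner B to the LUMO of partner A at B3LYP-D3(BJ)/ma-def2-SVP (with p functions on hydrogen), 8.0 eV. The next question for anyone planning the reaction is what each partner pays to take up its shape at the top of the climb. The electronic distortion energy of partner B at B3LYP-D3(BJ)/ma-def2-SVP (with p functions on hydrogen) in a conductor-like polarizable continuum model of acetonitrile, 20.8 kcal/mol, is larger than that of partner A, 0.1 kcal/mol. One line of bookkeeping brings in the interaction between the partners. The 0.1 kcal/mol of electronic energy to distort partner A, the 20.8 kcal/mol of electronic energy to distort partner B and the electronic interaction energy of -11.5 kcal/mol between them add up to the barrier of 9.4 kcal/mol in electronic energy above the separated molecules at B3LYP-D3(BJ)/ma-def2-SVP (with p functions on hydrogen) in a conductor-like polarizable continuum model of acetonitrile. The whole step comes with a reaction energy of -4.6 kcal/mol in electronic energy between the minima at the two ends of the path at ωB97M-V/def2-TZVP//B3LYP-D3(BJ)/ma-def2-SVP (with p functions on hydrogen) in a conductor-like polarizable continuum model of acetonitrile. The figure for the climb itself is a barrier of 21.2 kcal/mol in electronic energy above the complex of the two partners at ωB97M-V/def2-TZVP//B3LYP-D3(BJ)/ma-def2-SVP (with p functions on hydrogen) in a conductor-like polarizable continuum model of acetonitrile. The blind forecast of 21.0 kcal/mol for the barrier in electronic energy above the complex of the two partners at ωB97M-V/def2-TZVP//B3LYP-D3(BJ)/ma-def2-SVP (with p functions on hydrogen) in a conductor-like polarizable continuum model of acetonitrile lies 0.2 kcal/mol under the calculated value and counts as a hit.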